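Start with what the forecaster could see. It had the structures, the bonds that change, the level, the medium and the question put to it. It had no number of the calculation, so stand where it stood and read the drawing before anything else. Here is the step: `C/[N:8]=[N+:3](\C)[N-:1]C(=O)C(F)(F)F.CO[C:6]#[C:9]C>>CO[C:6]1=[C:9](C)[N:8](C)[N:3](C)[N:1]1C(=O)C(F)(F)F`. The step drawn here, read from left to right, is a 1,3-dipolar cycloaddition of an azimine to an alkyne. Partner A is `C/[N:8]=[N+:3](\C)[N-:1]C(=O)C(F)(F)F`, which bears N1, N3 and N8, and partner B is `C[C:9]#[C:6]OC`, which bears C6 and C9.

What do you see in partner A? You see a chain of three nitrogens. N3 stands in the middle and carries the formal positive charge. N8 bears a methyl group and is double-bonded to N3. N1 carries the formal negative charge and bears the trifluoroacetyl group. Now partner B: C6 bears the methoxy group, C9 bears a methyl group, and a triple bond joins them. Which bonds must change? N8-C9 forms and N1-C6 forms, so a five-membered ring closes through N1, N3, N8, C9 and C6. N8-N3 drops to a single bond, and C9-C6 drops to a double bond.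

Now follow the forecaster from that drawing. The forecaster reasoned that the methoxy oxygen would push electron density onto C9 and leave C6 as the electrophilic end of the alkyne. It reasoned that N1 should be the nucleophilic end of the dipole. It expected N1-C6 to be the short bond at the transition state, and it expected N8-C9 to stay long. How high should the barrier be? The forecaster argued that a dipole made poorer by the trifluoroacetyl group should suit an electron-rich alkyne. The forecaster expected azimines to be reactive dipoles, and it expected the bending of the linear alkyne to cost something. It guessed a figure for that barrier, counted from the complex of the two partners. And what should the transition state look like? The forecaster pictured the alkyne as only partly bent there, and it guessed a central transition state.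

Now to the calculation. How many stages does the path take? The path runs in one stage. Take the geometry next, one new bond at a time. In the optimised structure you find N8-C9 measuring 2.12 Å at the transition state. The forecast of 2.45 Å for N8-C9 is 0.33 Å longer than the calculated value. The partner bond comes out with N1-C6 measuring 2.34 Å. The forecast of 2.05 Å for N1-C6 is 0.29 Å shorter than the calculated value. Where do these two bonds end up? In the ring you find N8-C9 measuring 1.41 Å at the product end of the path and N1-C6 measuring 1.45 Å.

How far have the bonds come? Bond orders are Wiberg bond orders in the IAO basis and charges are IAO charges, at B3LYP-D3(BJ)/def2-SVP. The bond order of N8-C9 at the transition state, 0.35, is larger than that of N1-C6, 0.22. Among the bonds already present you read a bond order of 1.35 for N8-N3 at the transition state, a bond order of 1.19 for N3-N1 and a bond order of 2.29 for C9-C6. N8-C9 has covered 32% of the way to its product bond order, and N1-C6 has covered 23% of the way to its product bond order. On average the two forming bonds stand at 28% of their change in bond order. The blind forecast that the transition state would be central does not hold: this is an early transition state. Which way has charge moved between the partners by this point? Partner B has given up 0.11 e of charge at the transition state, and partner A has taken up 0.11 e of charge at the transition state.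

Energies are next. Barriers are counted from the complex of the two partners; unless something else is named they are given in electronic energy, in the gas phase, at B3LYP-D3(BJ)/def2-TZVP//B3LYP-D3(BJ)/def2-SVP. What does it take to deform the partners into their shapes at the transition state? The electronic distortion energy of partner B at B3LYP-D3(BJ)/def2-SVP in the gas phase, 14.5 kcal/mol, is larger than that of partner A, 11.6 kcal/mol. Once deformed, the partners meet with an electronic interaction energy of -21.2 kcal/mol between the two distorted partners at the transition state at B3LYP-D3(BJ)/def2-SVP in the gas phase. The 11.6 kcal/mol of electronic energy to distort partner A, the 14.5 kcal/mol of electronic energy to distort partner B and the electronic interaction energy of -21.2 kcal/mol between them add up to the barrier of 4.9 kcal/mol in electronic energy above the separated molecules at B3LYP-D3(BJ)/def2-SVP in the gas phase. Where does the ring end up in energy? Here you get a reaction energy in electronic energy between the minima at the two ends of the path at B3LYP-D3(BJ)/def2-TZVP//B3LYP-D3(BJ)/def2-SVP in the gas phase that comes to -44.9 kcal/mol. That leaves the height counted from the complex. The calculation gives a barrier in electronic energy above the complex of the two partners at B3LYP-D3(BJ)/def2-TZVP//B3LYP-D3(BJ)/def2-SVP in the gas phase that comes to 18.3 kcal/mol. The blind forecast of 14.0 kcal/mol for the barrier in electronic energy above the complex of the two partners at B3LYP-D3(BJ)/def2-TZVP//B3LYP-D3(BJ)/def2-SVP in the gas phase lies 4.3 kcal/mol under the calculated value.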